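Start with what the drawing shows. `COC(=O)[CH:4]=[N+:7]=[N-:2].C[C:8]#[CH:6]>>COC(=O)[C@H:4]1[N:7]=[N:2][C:8](C)=[CH:6]1` is the reaction of the methoxycarbonyl member. C4 bears a hydrogen and the ester group, and it is bonded to N7, which is bonded to the terminal N2. Propyne brings C6, with its hydrogen, and C8, with its methyl group. Two bonds form, C4-C6 and N2-C8, and a ring of five atoms closes. The ethyl member, `CC[CH:4]=[N+:7]=[N-:2]`, adds to the same alkyne and gives `CC[C@@H:4]1[CH:6]=[C:8](C)[N:2]=[N:7]1`. Only the group on C4 differs, and C4 is itself an atom that forms a new bond. The change sits directly on a reacting atom.

What can one group on C4 do to the step? The structures alone allow only an expectation. The forecaster reasoned that the ethyl group would leave the diazo unit essentially unconjugated. It reasoned that C4 would then keep its full nucleophilic character toward C6. The forecaster reasoned that the ester group would conjugate with C4 and pull electron density away from it. That pull should stabilize the reactant and make C4 less nucleophilic toward C6. Part of the conjugation should be given up on the way to the ring, adding a distortion cost. The forecaster thought that the alkyne would not be electron-rich enough to compensate. The forecaster expected the ethyl member to have the lower barrier, and it guessed how wide the gap would be.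

Here the level is ωB97M-V/def2-TZVP//B3LYP-D3(BJ)/def2-SVP in the gas phase, energies are told in electronic energy and a barrier is measured from the separated molecules, save where something else is named. The blind forecast that the ethyl member would have the lower barrier holds: the barrier in electronic energy above the separated molecules at ωB97M-V/def2-TZVP//B3LYP-D3(BJ)/def2-SVP in the gas phase for the methoxycarbonyl member, 20.2 kcal/mol, is higher than that for the ethyl member, 15.3 kcal/mol. As for the margin, the blind forecast of 3.0 kcal/mol for the gap by which the ethyl member would lie below the other, both barriers taken in electronic energy above the separated molecules at ωB97M-V/def2-TZVP//B3LYP-D3(BJ)/def2-SVP in the gas phase, came out 1.9 kcal/mol too small, which counts as a hit. The barrier in electronic energy above the separated molecules at ωB97M-V/def2-TZVP//B3LYP-D3(BJ)/def2-SVP in the gas phase of the ethyl member lies 4.9 kcal/mol below that of the methoxycarbonyl member.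

A gap in energy says nothing yet about the bonds. The bond to ask about is C4-C6, at the changed atom, and then N2-C8, at the other end of the chain. One definition comes in here: the bond orders are of Wiberg's kind, in the IAO basis, at B3LYP-D3(BJ)/def2-SVP. How far has each bond come in the two members, and how far have the pair come on average? The two members are about the same in the mean share of their change in bond order that the two forming bonds have made, the share of its change in bond order that C4-C6 has made and the share of its change in bond order that N2-C8 has made, all at the transition state. Where do the two saddle points stand on the path? The transition state is early in both members. How evenly do the two bonds change? The synchronicity at the transition state of the methoxycarbonyl member, 0.89, is larger than that at the transition state of the ethyl member, 0.83.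

Where does the step end, once the ring has closed? The reaction energy in electronic energy between the separate, relaxed molecules of the two sides at ωB97M-V/def2-TZVP//B3LYP-D3(BJ)/def2-SVP in the gas phase for the ethyl member, -58.9 kcal/mol, is lower than that for the methoxycarbonyl member, -47.9 kcal/mol.

Does the ordering of the two barriers hang on the method used for the energies? The barrier in electronic energy above the separated molecules at B3LYP-D3(BJ)/def2-SVP in the gas phase for the ethyl member, 11.9 kcal/mol, is lower than that for the methoxycarbonyl member, 16.4 kcal/mol.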